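What does "the barrier" of the step `COC(=O)[C:1]1=[C:10](c2ccco2)[N:9](C)[C:8](=[O:5])[C:7]1=[O:6]>>COC(=O)[C:1](/[C:10](c1ccco1)=[N:9]/C)=[C:7]=[O:6].[C-:8]#[O+:5]` come to, and how many numbers can one saddle point carry?

Two bonds must break, N9-C8 and C8-C7, and no bond forms between atoms that were apart. Both breaking bonds end at C8, so C8 leaves the ring with O5 as carbon monoxide. In the chain that remains, N9-C10 rises to a double bond, C1-C10 drops to a single bond and C7-C1 rises to a double bond. C8-O5 rises to a triple bond. C1 keeps the ester group, C10 keeps the furan ring and N9 keeps its methyl group. As drawn, from left to right, this step is a loss of carbon monoxide from a pyrrole-2,3-dione to an imidoylketene.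

Three questions are open. How high is the saddle point between these structures? What becomes of that height as the bare electronic energy gives way to other kinds of energy? What do other levels and a continuum solvent give for the same geometries?

An answer needs a convention: energies are given in electronic energy at ωB97M-V/def2-TZVP//B3LYP-D3(BJ)/def2-SVP in the gas phase, unless something else is named, and a barrier is counted from the reactant at its lowest located minimum. The calculation puts this step behind a 43.5 kcal/mol barrier in electronic energy above the reactant at its lowest located minimum at ωB97M-V/def2-TZVP//B3LYP-D3(BJ)/def2-SVP in the gas phase.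

The kinds of energy come next, in turn. The first correction leads to a 40.0 kcal/mol barrier in electronic energy with zero-point energy above the reactant at its lowest located minimum at ωB97M-V/def2-TZVP//B3LYP-D3(BJ)/def2-SVP in the gas phase. The step then shows a 40.8 kcal/mol barrier in enthalpy above the reactant at its lowest located minimum at ωB97M-V/def2-TZVP//B3LYP-D3(BJ)/def2-SVP in the gas phase.

The free energy of activation is the difference in Gibbs free energy between the transition state and the reactant, the quantity that enters the rate constant of a step.

For this saddle point, the step has a 39.1 kcal/mol barrier in free energy (harmonic, 1 atm) above the reactant at its lowest located minimum at ωB97M-V/def2-TZVP//B3LYP-D3(BJ)/def2-SVP in the gas phase. The treatment of the low modes enters with a 39.3 kcal/mol barrier in free energy (low modes after Grimme, 1 atm) above the reactant at its lowest located minimum at ωB97M-V/def2-TZVP//B3LYP-D3(BJ)/def2-SVP in the gas phase. The standard state remains as a setting. The harmonic treatment offers a 39.1 kcal/mol barrier in free energy (harmonic, 1 M) above the reactant at its lowest located minimum at ωB97M-V/def2-TZVP//B3LYP-D3(BJ)/def2-SVP in the gas phase. The treatment of the low modes offers a 39.3 kcal/mol barrier in free energy (low modes after Grimme, 1 M) above the reactant at its lowest located minimum at ωB97M-V/def2-TZVP//B3LYP-D3(BJ)/def2-SVP in the gas phase.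

Now the geometries stay and the level changes. The barrier in electronic energy above the reactant at its lowest located minimum in the gas phase, always with the saddle point and the minima on both sides as optimised at B3LYP-D3(BJ)/def2-SVP, comes to 48.8 kcal/mol at B3LYP-D3(BJ)/def2-SVP, 42.8 kcal/mol at B3LYP-D3(BJ)/def2-TZVP, 56.2 kcal/mol at PBE0-D3(BJ)/def2-SVP and 43.5 kcal/mol at ωB97M-V/def2-TZVP. Measured against the level of the geometry, going from B3LYP-D3(BJ)/def2-SVP to B3LYP-D3(BJ)/def2-TZVP//B3LYP-D3(BJ)/def2-SVP, in electronic energy in the gas phase, lowers the barrier, counted from the reactant at its lowest located minimum, by 6.0 kcal/mol. On the same footing, going from B3LYP-D3(BJ)/def2-SVP to PBE0-D3(BJ)/def2-SVP//B3LYP-D3(BJ)/def2-SVP, in electronic energy in the gas phase, raises the barrier, counted from the reactant at its lowest located minimum, by 7.4 kcal/mol.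

Solvent comes last, with four continuum treatments to go through. Going from the gas phase to a conductor-like polarizable continuum model of toluene at B3LYP-D3(BJ)/def2-SVP, in electronic energy, raises the barrier, counted from the reactant at its lowest located minimum, by 2.1 kcal/mol. Likewise, going from the gas phase to the SMD (solvation model based on density) continuum model of toluene at B3LYP-D3(BJ)/def2-SVP, in electronic energy, raises the barrier, counted from the reactant at its lowest located minimum, by 3.5 kcal/mol. For the second solvent, going from the gas phase to a conductor-like polarizable continuum model of acetonitrile at B3LYP-D3(BJ)/def2-SVP, in electronic energy, raises the barrier, counted from the reactant at its lowest located minimum, by 4.1 kcal/mol. Finally, going from the gas phase to the SMD (solvation model based on density) continuum model of acetonitrile at B3LYP-D3(BJ)/def2-SVP, in electronic energy, raises the barrier, counted from the reactant at its lowest located minimum, by 5.1 kcal/mol.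

Where does the step lead, with the open chain and carbon monoxide at its end?

The step has a reaction energy of 35.8 kcal/mol in electronic energy between the minima at the two ends of the path at B3LYP-D3(BJ)/def2-SVP in the gas phase.

It also has a reaction energy of 25.6 kcal/mol in electronic energy between the minima at the two ends of the path at ωB97M-V/def2-TZVP//B3LYP-D3(BJ)/def2-SVP in the gas phase.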